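Groups first. The reaction as drawn is `C[O:3][CH2:2][N:9]=[C:4]=N>>[H]/N=[C:4](\[N:9]=[CH2:2])[O:3]C`. I read the left side. A methoxy group sits on C2 through O3, so C2 is a methylene carbon with oxygen on one side and nitrogen on the other. That nitrogen is N9. N9 is double-bonded to C4. C4 carries no hydrogen and holds a further double bond to a terminal nitrogen that bears hydrogen.

Now the right side. O3, with its methyl group, sits on C4. C2 is a methylene end double-bonded to N9. N9 is singly bonded to C4. The terminal nitrogen is still double-bonded to C4 and still has its hydrogen.

So I can name the changes. O3-C4 forms. C2-O3 breaks. N9-C4 drops to a single bond. C2-N9 rises to a double bond. The methoxy group has moved from C2 to C4, across N9. At the transition state the reacting atoms O3, C2, N9 and C4 form a ring of four atoms.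

What would one expect from the structures alone? I take the forecaster's reasoning, which saw no numbers. The forecaster reasoned that the lone pair on N9 would push into C2 as C2-O3 stretched. It reasoned that C4 would be strongly electrophilic and would welcome a lone pair of O3. The forecaster expected considerable zwitterionic character at the transition state, which should lower the barrier. The forecaster argued that the ring of four atoms should keep the barrier up, and that C2-O3 would be a strong bond to stretch. The forecaster concluded with a single figure for the barrier from those opposing effects. The forecaster reasoned that C2-O3 should change before O3-C4 because the breaking bond would be the strong one and C4 would stand prepared. It judged that the two ends should be of similar stability, so the saddle should be central. The forecaster concluded that everything would happen in one stage with no intermediate.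

That leaves me four things to check: the height, the sequence, the place of the saddle and the number of stages.

Now the path. What follows is electronic energy at B3LYP-D3(BJ)/def2-SVP in the gas phase wherever nothing else is named, with each barrier counted from the minimum at the reactant end of the path. By bond order is meant the Wiberg bond order in the IAO basis. I watch one atom, O3, and its two contacts: C4 on the side of the new bond, C2 on the side of the old one. At 2% of the stretch of the path in which the bonds change the electronic energy at B3LYP-D3(BJ)/def2-SVP in the gas phase is 24.9 kcal/mol above the minimum at the reactant end of the path, with O3-C4 at 2.10 Å (bond order 0.07), C2-O3 at 1.43 Å (0.94).

Next I want the top of the climb. Where on the stretch does it lie? The transition state comes at 55% of the stretch of the path in which the bonds change. How high is it? The calculation gives a 50.3 kcal/mol barrier in electronic energy above the minimum at the reactant end of the path at B3LYP-D3(BJ)/def2-SVP in the gas phase. Beside it stands a 48.8 kcal/mol barrier in electronic energy above the minimum at the reactant end of the path at ωB97M-V/def2-TZVP//B3LYP-D3(BJ)/def2-SVP in the gas phase.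

I settle the four points one at a time. The blind forecast of 31.0 kcal/mol for the barrier in electronic energy above the minimum at the reactant end of the path at B3LYP-D3(BJ)/def2-SVP in the gas phase was 19.3 kcal/mol too low. Regarding the place of the saddle, the blind forecast that the transition state would be central holds: judged by how far the bond changes have come, the transition state is central. On the sequence at O3, the forecast that C2-O3 would change before O3-C4 along the path has the numbers leaning against it: the bond orders beyond the saddle, given below, put O3-C4 ahead, though the lead is not wide enough on every measure for a firm call. The forecast that the path would run in one stage holds: along the path the bonds change in one stage.

I go on to a point beyond the saddle and look at the same two contacts at O3. At 74% of the stretch of the path in which the bonds change the electronic energy at B3LYP-D3(BJ)/def2-SVP in the gas phase is 42.3 kcal/mol above the minimum at the reactant end of the path, with O3-C4 at 1.47 Å (bond order 0.86), C2-O3 at 1.99 Å (0.23). The point at 74% of that stretch is not the path's end: its energy stands 46.8 kcal/mol above the minimum at the product end of the path. The step has a reaction energy of -4.5 kcal/mol in electronic energy between the minima at the two ends of the path at B3LYP-D3(BJ)/def2-SVP in the gas phase. At this level the product end lies lower than the forecaster's guess of similar stability would put it.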